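The bonds that have to be made and broken are laid out in the reaction as drawn: `COC[C:3]1=[C:8](C)[O:7][C:6](=[O:2])[C:4]1=[O:10]>>COC[C:3]([C:8](C)=[O:7])=[C:4]=[O:10].[C-:6]#[O+:2]`. As drawn, from left to right, this step is a loss of carbon monoxide from a furan-2,3-dione to an alpha-oxoketene.

The reactant, `COC[C:3]1=[C:8](C)[O:7][C:6](=[O:2])[C:4]1=[O:10]`, is a five-membered ring of four carbons and one oxygen, with two carbonyl groups on neighbouring ring carbons. Read round the ring from its oxygen, O7 is bonded to C8 and to C6. C8 carries a methyl group and is joined by a double bond to C3. C3 carries a methoxymethyl group and is joined by a single bond to C4. C4 bears O10 as its carbonyl oxygen, and a single bond links it to C6. C6 bears O2 as its carbonyl oxygen and closes the ring through O7.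

Two bonds break, O7-C6 and C6-C4, and both belong to C6. These are the only links between C6 and the rest of the ring, so C6 and O2 are set free as a two-atom molecule. As drawn, the step makes no connection between atoms that were unbonded in the reactant, and every other drawn change is one of bond order. C6-O2, a double bond in the ring, is the triple bond of the released molecule, with a formal negative charge on C6 and a formal positive charge on O2. The ring is open in the second product, `COC[C:3](=[C:4]=[O:10])[C:8](C)=[O:7]`. C8-O7 rises to a double bond, which makes O7 a ketone oxygen on C8, and C3-C8 drops to a single bond. C4-C3 rises to a double bond, while C4-O10 is drawn double on both sides, so C4 now bears two double bonds, to C3 and to O10.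

Counted from the reactant at its lowest located minimum; in this class one molecule passes through the saddle point; all at B3LYP-D3(BJ)/def2-SVP, geometries and harmonic frequencies too, as an ideal gas at 298.15 K and 1 atm. A Gibbs free energy of activation adds to the electronic barrier the changes in zero-point energy, thermal enthalpy and, times minus the temperature, entropy. This reaction's barrier: 29.4 kcal/mol in electronic energy, 26.0 kcal/mol in free energy; the correction is -3.4 kcal/mol. One molecule keeps its translation and nearly all its rotation: the entropy term alone comes to -1.3 kcal/mol. Four in five of 313 counted reactions of the class show a correction from -4.5 kcal/mol to -3.2 kcal/mol, median -4.0 kcal/mol; here it lies inside that range. Among these reactions a correction of -4.0 kcal/mol brought the electronic barrier to the one in free energy, within a margin of 0.8 kcal/mol, in at least four cases in five. Here: 29.4 kcal/mol less 4.0 kcal/mol leaves 25.4 kcal/mol, against 26.0 kcal/mol computed: 0.6 kcal/mol apart, inside the margin.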